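The case opens on two molecules drawn side by side, each closed in itself. One is carbonic acid, `O=C(O)O`, written with labels as `[OH:5][C:3](=[O:6])[OH:11]`. Its carbon C3 bears a doubly bonded oxygen, O6, and two hydroxyl groups, one on O5 with the hydrogen H5 and one on O11. Its partner is oxirane, `C1CO1`, with labels `[O:1]1[CH2:2][CH2:4]1`: a ring of three atoms in which the oxygen O1 is bonded to both methylene carbons, C2 and C4, and these are bonded to each other.

An atom keeps its label through the whole chain. Among like atoms of a molecule, which one carries a label on is our convention, no finding. From the first structure to the last, by the labels: C3-O1, O1-O11, C2-H5 and C4-O6 are there at the end and were not at the start; C3-O11, O1-C2, O1-C4 and O5-H5 were there at the start and are not at the end.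

Which of these changes belongs to which of the two computed steps? How high does each saddle point lie, and how far has each changing bond come there? For each step the material is three pictures: the reactant side, the saddle point and the product side. The discussion keeps to these.

In step 1 C3-O1 and O1-O11 form and C3-O11 and O1-C2 and O1-C4 break. The drawings show what this amounts to. In the reactants O1 is bonded to C2 and C4, and O11 is bonded to C3. In the products O1 stands between C3 and O11. The product side consists of two molecules, `O=C(O)OO`, with labels `[OH:5][C:3](=[O:6])[O:1][OH:11]`, and ethene, `C=C`, with labels `[CH2:2]=[CH2:4]`. In the former, C3 carries O1 and O1 carries the hydroxyl oxygen O11, which gives an oxygen-oxygen link where the acid had a plain hydroxyl group. O5 with H5, and the doubly bonded O6, are drawn on C3 as in the acid. The three-membered ring has opened at both of its carbon-oxygen bonds, and C2-C4 rises to a double bond.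

At B3LYP-D3/TZVP in the gas phase, all energies are electronic energies, without zero-point or thermal corrections; a barrier counts from the side before its step, each molecule optimised on its own. The energies are the RGD1 data set's own, at B3LYP-D3/TZVP; the set tied each saddle point to its reaction by a trained classifier and reports no path followed from any of them at a DFT level; bond orders and charges are ours, at B3LYP-D3(BJ)/def2-SVP on its geometries. The calculation finds a barrier of 76.1 kcal/mol for step 1 and a reaction energy of 36.3 kcal/mol for step 1. For the way back there is a reverse barrier of 39.8 kcal/mol for step 1.

How far has each bond come at this saddle point? In what comes next, by bond order is meant the Wiberg bond order in the IAO basis, by charge the IAO charge, at B3LYP-D3(BJ)/def2-SVP on the data set's geometries. Of the two bonds that form, the saddle point has C3-O1 with a bond order of 0.83 at the saddle point of step 1 and O1-O11 with a bond order of 0.49. The three bonds that break appear there as C3-O11 with a bond order of 0.35, O1-C2 with a bond order of 0.31 and O1-C4 with a bond order of 0.33. The two carbons of the ring are held by C2-C4 with a bond order of 1.52. The optimised structure has C3-O1 at 1.44 Å and O1-O11 at 1.88 Å and C3-O11 at 1.80 Å and O1-C2 at 2.06 Å and O1-C4 at 2.02 Å.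

The second step has the two products of the first step as its reactants. In `[OH:5][C:3](=[O:6])[O:1][OH:11]` the hydrogen H5 sits on O5, and O6 is doubly bonded to C3. In `[CH2:2]=[CH2:4]` the carbons C2 and C4 share a double bond. In step 2 C2-H5 and C4-O6 form and O5-H5 breaks. The product side is one molecule, `CCOC(=O)OO`, with labels `[CH3:2][CH2:4][O:6][C:3](=[O:5])[O:1][OH:11]`. Here C4 is bonded to O6, and C2 is a methyl carbon that bears the former H5, so the two carbons have become an ethyl group on an ester oxygen. As drawn, C4-C2 drops to a single bond, C3-O6 drops to a single bond, and C3-O5 rises to a double bond. The unit of O1 and O11 on C3 is drawn alike on both sides of this step.

At the transition state the reacting atoms C2, H5, O5, C3, O6 and C4 form a ring of six atoms. Computed for this step are a barrier of 25.2 kcal/mol for step 2 and a reaction energy of -18.9 kcal/mol for step 2. The back reaction has a reverse barrier of 44.1 kcal/mol for step 2. Where does H5 stand between its two partners? The saddle point shows C2-H5 with a bond order of 0.52 at the saddle point of step 2 and O5-H5 with a bond order of 0.30. The carbon-oxygen bond that forms appears as C4-O6 with a bond order of 0.31. The three bonds that change only their order come out as C3-O5 with a bond order of 1.43, C3-O6 with a bond order of 1.39 and C4-C2 with a bond order of 1.39. In distances, the structure has C2-H5 at 1.27 Å and C4-O6 at 2.09 Å and O5-H5 at 1.39 Å.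

With the last side reached, the energies can be set on one scale, and what that scale is worth has to be said beforehand. We have joined these steps, which the data set holds as separate entries: one entry's product side is the next entry's reactant side, and its energies in the two entries agree within 0.05 kcal/mol. The numbers do not say that a molecule would take this road. The second step shows how a height on this scale is made: the products of step 1 lie 36.3 kcal/mol above the starting molecules; step 2's barrier is 25.2 kcal/mol; so its saddle point lies 61.5 kcal/mol above the starting molecules. As for the top of the profile, the highest point of this chain is the saddle point of step 1, 76.1 kcal/mol above the starting molecules. As for its close, this chain ends 17.4 kcal/mol above the starting molecules. On the two barriers set side by side: step 1 has the largest barrier, 76.1 kcal/mol, which is also the largest rise to any later saddle point: judged by electronic energy, it is the slowest step of this chain.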